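`C1COC([S@:3]([S:1][CH3:8])=[O:5])O1`

The reacting sulfur S3 carries O5, S1 and a ring carbon, and S1 carries the methyl carbon C8, in the reaction `C1COC([S@:3]([S:1][CH3:8])=[O:5])O1>>[CH2:8]=[S:1].C1COC([S:3][OH:5])O1`. The step drawn here, read from left to right, is a syn elimination of a thiosulfinate over five centres, giving a thiocarbonyl compound and a sulfenic acid. The reactant `[CH3:8][S:1][S@:3](=[O:5])C1OCCO1` has its ring carbon bonded to S3 and placed between two ring oxygens. Its ring has five members, three carbons and two oxygens. S3 is drawn as a stereocentre, and the sulfur-oxygen bond is drawn double. The product side holds two molecules. One is thioformaldehyde, `[CH2:8]=[S:1]`, with two hydrogens on C8. The other is the sulfenic acid `[OH:5][S:3]C1OCCO1`, where S3 bears the ring and O5, O5 bears the former H8, and the sulfur-oxygen bond is drawn single. H8 passes from C8 to O5: H8-C8 breaks and H8-O5 forms. S1-S3 breaks, and C8-S1 rises to a double bond. A reaction energy is the difference between the separate, relaxed molecules of the two sides; the comparison is of electronic energies in the gas phase; one set of geometries, optimised at B3LYP-D3(BJ)/def2-SVP, serves both levels. The reaction energy of this step is 16.2 kcal/mol at B3LYP/def2-SVP, 23.0 kcal/mol at B3LYP-D3(BJ)/def2-SVP, a shift of +6.8 kcal/mol. In this class, with 96 steps counted, the shift has a median of +7.7 kcal/mol, eight of ten from +6.2 kcal/mol to +8.9 kcal/mol; among those counted, this step lies inside that span. On a further step of the class, add 7.7 kcal/mol to the value at B3LYP/def2-SVP, and the result estimates that step's reaction energy at B3LYP-D3(BJ)/def2-SVP; 1.5 kcal/mol is the margin, as far as that span reaches from the median; it is the shift's spread that the margin measures: how near either level comes to the true value is another matter. For this step the rule yields 16.2 kcal/mol plus 7.7 kcal/mol, that is 23.9 kcal/mol, against 23.0 kcal/mol at B3LYP-D3(BJ)/def2-SVP, a gap of 0.9 kcal/mol, inside the margin; the rule aside, 6.8 kcal/mol separates the value at B3LYP/def2-SVP from the value at B3LYP-D3(BJ)/def2-SVP.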